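`CCC(=O)[N-:6][N+:1](C)=[CH2:3].CC(=O)O[CH:9]=[CH2:4]`

The question is what happens to the cycloaddition of the dipole `C=[N+](C)[N-]C(=O)CC` when the group on C9 of its alkene partner is changed from acetoxy to methoxycarbonyl.

The reaction of the acetoxy member is drawn as `CCC(=O)[N-:6][N+:1](C)=[CH2:3].CC(=O)O[CH:9]=[CH2:4]>>CCC(=O)[N:6]1[N:1](C)[CH2:3][CH2:4][C@H:9]1OC(C)=O`, and that of the methoxycarbonyl member as `CCC(=O)[N-:6][N+:1](C)=[CH2:3].COC(=O)[CH:9]=[CH2:4]>>CCC(=O)[N:6]1[N:1](C)[CH2:3][CH2:4][C@H:9]1C(=O)OC`. On the dipole, a propanoyl group sits on N6 and a methyl group on N1, while C3 is a methylene end. On the alkene, C4 is a methylene end as well, and C9 bears the group that varies. That group therefore stands directly on an atom that gains a bond: C9 is joined to an oxygen in the acetoxy member and to a carbonyl carbon in the methoxycarbonyl member. C3-C4 and N6-C9 form, while C3-N1 and C4-C9 each drop to a single bond.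

From the structures, the forecaster reasoned that the methoxycarbonyl group would lower the alkene orbital that accepts electrons and would give C4 the larger coefficient in it. The forecaster thought the acetoxy group would be a donor through oxygen, and it reasoned that this would match poorly with a dipole whose nitrogen would be damped by acylation. The forecaster expected the methoxycarbonyl member to have the lower barrier, and it also guessed a size for the gap.

Here the level is ωB97M-V/def2-TZVP//B3LYP-D3(BJ)/def2-SVP in the gas phase, energies are told in electronic energy and a barrier is measured from the separated molecules, save where something else is named. The blind forecast that the methoxycarbonyl member would have the lower barrier holds: the barrier in electronic energy above the separated molecules at ωB97M-V/def2-TZVP//B3LYP-D3(BJ)/def2-SVP in the gas phase for the methoxycarbonyl member, 7.7 kcal/mol, is lower than that for the acetoxy member, 14.2 kcal/mol. Set side by side in the calculation, the barrier in electronic energy above the separated molecules at ωB97M-V/def2-TZVP//B3LYP-D3(BJ)/def2-SVP in the gas phase of the acetoxy member lies 6.5 kcal/mol above that of the methoxycarbonyl member. As to the size of that gap, the blind forecast of 3.0 kcal/mol for the gap by which the methoxycarbonyl member would lie below the other, both barriers taken in electronic energy above the separated molecules at ωB97M-V/def2-TZVP//B3LYP-D3(BJ)/def2-SVP in the gas phase, came out 3.5 kcal/mol too small. The barrier in electronic energy above the separated molecules at B3LYP-D3(BJ)/def2-SVP in the gas phase for the acetoxy member, 5.7 kcal/mol, is higher than that for the methoxycarbonyl member, -0.3 kcal/mol.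

Now to the transition states. The acetoxy member has an endo transition state, and the methoxycarbonyl member an endo, s-cis one. Bond orders are Wiberg bond orders in the IAO basis, at B3LYP-D3(BJ)/def2-SVP.

The varied group stands on C9. The first bond to ask about is then the one that closes on that atom. N6-C9 at the transition state of the acetoxy member, 2.31 Å, is shorter than that bond at the transition state of the methoxycarbonyl member, 2.41 Å. The other new bond joins the two methylene ends. C3-C4 at the transition state of the methoxycarbonyl member, 2.11 Å, is shorter than that bond at the transition state of the acetoxy member, 2.17 Å. At the transition state of the methoxycarbonyl member, C3-C4 is further along than N6-C9. The two members are about the same in the share of its change in bond order that C3-C4 has made and the share of its change in bond order that N6-C9 has made, all at the transition state. The transition state is early in both members.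

At the product end of the step, the reaction energy in electronic energy between the separate, relaxed molecules of the two sides at ωB97M-V/def2-TZVP//B3LYP-D3(BJ)/def2-SVP in the gas phase for the methoxycarbonyl member, -49.7 kcal/mol, is higher than that for the acetoxy member, -53.4 kcal/mol.

And the N6-C9 distance at the transition state, how does it go with the barrier?

In this pair the lower barrier in electronic energy above the separated molecules at ωB97M-V/def2-TZVP//B3LYP-D3(BJ)/def2-SVP in the gas phase goes with the longer N6-C9 distance at the transition state.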